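`C[C:9]1=[C:7](C(F)(F)F)[CH2:5][S:6](=O)(=O)[CH2:2]1>>C[C:9]([C:7](C(F)(F)F)=[CH2:5])=[CH2:2].O=[S:6]=O`

`C[C:9]1=[C:7](F)[CH2:5][S:6](=O)(=O)[CH2:2]1>>C[C:9]([C:7](F)=[CH2:5])=[CH2:2].O=[S:6]=O`

As drawn, from left to right, either reaction is a cheletropic loss of sulfur dioxide from a 3-sulfolene to a diene.

Same in both: a five-membered ring running S6, C2, C9, C7, C5 and back to S6, with two oxygens on S6, a methyl group on C9, and the ring double bond between C9 and C7. Each reactant is a cyclic sulfone with one substituent on each alkene carbon. Two bonds break in both reactions, C5-S6 and C2-S6, and no new atom pair gets bonded. C5-C7 rises to a double bond. C9-C2 rises to a double bond. C7-C9 drops to a single bond. The one change between the reactions is the group on C7. The trifluoromethyl member has a trifluoromethyl group there, attached through its carbon; the fluoro member has a single fluorine atom. C7 keeps both its ring neighbours, C5 and C9, and its two ring bonds change order. C5, right next to it, is an atom that loses its bond to S6. Products in both cases: sulfur dioxide, from S6 and its oxygens, and a diene with methylene ends at C5 and C2, the methyl group on C9 and the varied group on C7.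

The numbers compared are barriers at B3LYP-D3(BJ)/def2-SVP in the gas phase; each structure is optimised at B3LYP-D3(BJ)/def2-SVP, and the harmonic frequencies are computed on it at the same level; the two barriers have the same kind of zero: the reactant at its lowest located minimum; which barrier is the lower is said only for gaps over 1.0 kcal/mol; zero-point-corrected means that the zero-point energy of the harmonic vibrations is added to the electronic energy.

In electronic energy one finds a barrier of 20.9 kcal/mol for the trifluoromethyl member and of 20.0 kcal/mol for the fluoro member; the gap, 0.9 kcal/mol, is too close to call.

In the zero-point-corrected energy, the trifluoromethyl member has a barrier of 19.1 kcal/mol and the fluoro member one of 17.7 kcal/mol; the fluoro member's is the lower by 1.4 kcal/mol.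

The trifluoromethyl member's barrier moves by -1.8 kcal/mol from electronic energy to the zero-point-corrected energy, the fluoro member's by -2.3 kcal/mol: the gap (the fluoro member's barrier less the trifluoromethyl member's) goes from -0.9 kcal/mol to -1.4 kcal/mol and so moves by 0.5 kcal/mol.

Over 397 counted pairs, made of 293 reactions of this class, the median size of a barrier's move is 1.9 kcal/mol, that of a gap's move 0.2 kcal/mol; 0.3 kcal/mol or less is the move of eight gaps in ten; where the gap is called in electronic energy, in 225 pairs, the order holds in the zero-point-corrected energy in 211, turns in none and is too close to call in 14; this pair is one of those counted.

Where a further pair of the class comes in, the gap in the zero-point-corrected energy is estimated as the gap in electronic energy, plus or minus 0.3 kcal/mol in eight cases of ten; the barriers themselves move at least twice as far: 1.9 kcal/mol in the median against 0.2 kcal/mol; what is counted is what the change of the kind of energy does to a pair's gap, not the error of the harmonic treatment.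

With 0.5 kcal/mol, the move of this pair's gap lies beyond the allowance of 0.3 kcal/mol; and an order that cannot be called in electronic energy is called in the zero-point-corrected energy: the lower barrier is the fluoro member's.

How often such an estimate holds was counted on some computed cases of the class; for further cases it may hold less often.

With the geometries unchanged, a better level, ωB97M-V/def2-TZVP, gives electronic barriers of 34.9 kcal/mol for the trifluoromethyl member and 33.9 kcal/mol for the fluoro member.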